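What exactly changes at the reacting atoms when these two molecules meet? Begin with what stands on those atoms in the drawing: `CCOC[C:5][N:6](C)C.C[SiH3:8]>>CCOC[C@@H:5]([N:6](C)C)[SiH2:8]C`. On the left, C5 is the carbene carbon of `CCOC[C:5][N:6](C)C`: it has two neighbours, the dimethylamino nitrogen N6 and a methylene group that bears an ethoxy group. Its partner is methylsilane, `C[SiH3:8]`, in which Si8 carries one methyl group and three hydrogens, H8 among them. As drawn, from left to right, this step is an insertion of a singlet carbene into the Si-H bond of a hydrosilane.

Two bonds are new on the product side, C5-Si8 and C5-H8, and one is gone, Si8-H8. H8 passes from Si8 to C5. The two molecules of the left side are joined in one product, `CCOC[C@H:5]([SiH2:8]C)[N:6](C)C`, an amine in which N6 bears two methyl groups and C5. C5 now has four neighbours: N6, the methylene carbon, Si8 and the former H8. These four are all different, so C5 is a stereocentre, and the drawing gives it one definite configuration. Si8 now has C5, its methyl group and two hydrogens around it.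

Each reaction energy is taken between the separate, relaxed molecules of the two sides; only the level of the energy changes: the geometries are those of B3LYP-D3(BJ)/def2-SVP; all energies are electronic energies in the gas phase. At B3LYP/def2-SVP this step's reaction energy is -48.3 kcal/mol; at B3LYP-D3(BJ)/def2-SVP it is -56.1 kcal/mol: a shift of -7.8 kcal/mol. Over 39 counted steps of this class, the shift has a median of -6.7 kcal/mol, eight of ten from -8.3 kcal/mol to -5.0 kcal/mol; among those counted, this step lies inside that span. Given a further step of the class, the reaction energy at B3LYP-D3(BJ)/def2-SVP is estimated as the one at B3LYP/def2-SVP less 6.7 kcal/mol, with a margin of 1.7 kcal/mol (how far the span above reaches from its median); it is the shift's spread that the margin measures: how near either level comes to the true value is another matter. This step by the rule: -48.3 kcal/mol less 6.7 kcal/mol comes to -55.0 kcal/mol, against -56.1 kcal/mol at B3LYP-D3(BJ)/def2-SVP, a gap of 1.1 kcal/mol, inside the margin.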